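First look at `C/[N+:5]([CH2-:8])=[CH:7]/c1ccc([N+](=O)[O-])cc1.C[C:6]#[C:2]Br>>C[N:5]1[CH2:8][C:2](Br)=[C:6](C)[C@H:7]1c1ccc([N+](=O)[O-])cc1`: the forecaster pictured an allyl-type anion spread over C8, N5 and C7 that would add across the triple bond.

The step drawn here, read from left to right, is a 1,3-dipolar cycloaddition of an azomethine ylide to an alkyne.

Partner A is `[CH2-:8]/[N+:5](C)=[CH:7]\c1ccc([N+](=O)[O-])cc1`, which bears N5, C7 and C8, and partner B is `C[C:6]#[C:2]Br`, which bears C2 and C6.

Reading the drawing for my own use: N5 carries a methyl group and is bonded to both C7 and C8. C8 is a bare methylene end with the formal negative charge, and N5 has the formal positive charge. C7 bears one hydrogen and the nitrophenyl group, and it is double bonded to N5. In the other molecule C6 bears a methyl group and C2 bears the bromine, and these two carbons are joined by a triple bond. Two bonds form, C7-C6 and C8-C2. The product is a five-membered ring holding one nitrogen, and the bromine and both methyl groups stay in place.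

The forecaster reasoned that the substituents would decide how unequally the two bonds grow. The forecaster reasoned that the nitrophenyl group would pull electron density out of C7 and spread the negative charge into the ring. C7 would then be the less nucleophilic end of the dipole. The bare methylene C8 should keep a high coefficient in the highest occupied orbital and should be open to approach. The bromine was expected to polarise the triple bond and make C2 the more electrophilic carbon. The methyl group on C6 should be mildly donating. The forecaster concluded that pairing C8 with C2 would bring the most nucleophilic and the most electrophilic atoms together. That bond should be markedly more advanced at the transition state, and C7-C6 should be considerably longer. C7-C6 should be held back since it would join two substituted carbons. The forecaster assumed a definite distance for each of the two bonds.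

The forecaster thought that an alkyne would react less readily than an activated alkene. The bromine and the methyl group should give only moderate activation. The forecaster inferred a definite barrier above the complex from that. The ring closure should be strongly exothermic because two pi bonds would be traded for two sigma bonds. That should place the transition state before the midpoint of bond formation, but the short bond should pull it toward the middle. The forecaster judged the transition state central.

Now to the calculation. The path runs in one stage.

Start with the methylene end of partner A and the bromine-bearing carbon of partner B: the optimised structure has a C8-C2 distance of 2.33 Å at the transition state. The forecast of 2.15 Å for C8-C2 proved 0.18 Å too short. The closed ring has a C8-C2 distance of 1.50 Å at the product end of the path.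

Now the other end, the carbon bearing the nitrophenyl group and the carbon bearing the methyl group. Here the saddle point has a C7-C6 distance of 2.76 Å at the transition state. The forecast of 2.45 Å for C7-C6 proved 0.31 Å too short. In the ring that bond comes to a C7-C6 distance of 1.53 Å at the product end of the path.

Next, how far the bonds have come; by bond order is meant the Wiberg bond order in the IAO basis, by charge the IAO charge, at B3LYP-D3(BJ)/def2-SVP. The two old links belong here as well. The saddle point has a C6-C2 bond order of 2.55 at the transition state and a C8-N5 bond order of 1.37. For the forming pair, the bond order of C7-C6 at the transition state, 0.13, is smaller than that of C8-C2, 0.24. C7-C6 stands at 14% of its change in bond order at the transition state, and C8-C2 stands at 24% of its change in bond order. On average the two forming bonds stand at 19% of their change in bond order. The blind forecast that the transition state would be central does not hold: the saddle point is early.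

Across the gap between the two molecules, partner A has given up 0.12 e of charge at the transition state, and partner B has taken up 0.12 e of charge at the transition state.

Now the energies: here the level is ωB97M-V/def2-TZVP//B3LYP-D3(BJ)/def2-SVP in the gas phase, energies are told in electronic energy and a barrier is measured from the complex of the two partners, save where something else is named. The calculation gives a reaction energy of -83.4 kcal/mol between the minima at the two ends of the path, in electronic energy at ωB97M-V/def2-TZVP//B3LYP-D3(BJ)/def2-SVP in the gas phase for closing the ring. For reaching the saddle point it has a barrier of 9.8 kcal/mol above the complex of the two partners, in electronic energy at ωB97M-V/def2-TZVP//B3LYP-D3(BJ)/def2-SVP in the gas phase. The blind forecast of 17.0 kcal/mol for the barrier in electronic energy above the complex of the two partners at ωB97M-V/def2-TZVP//B3LYP-D3(BJ)/def2-SVP in the gas phase proved 7.2 kcal/mol too high.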